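Note to self on one step, structures first. In `FC(F)(F)[C:8]#[N+:3][S-:4]` the trifluoromethyl group sits on C8, and C8 is joined by a triple bond to N3, which is drawn with a formal plus charge; S4, at the end of the chain, is drawn with a formal minus charge. In `c1coc([CH:6]=[O:9])n1` the aldehyde carbon C6 carries an oxazole ring, attached through the ring carbon that stands between the ring oxygen and the ring nitrogen, and O9 is the aldehyde oxygen. The step as drawn is `FC(F)(F)[C:8]#[N+:3][S-:4].c1coc([CH:6]=[O:9])n1>>FC(F)(F)[C:8]1=[N:3][S:4][O:9][C@H:6]1c1ncco1`.

Reading across the arrow: two bonds form, C8-C6 and S4-O9. C6-O9 drops to a single bond. C8-N3 is drawn triple on the left and double on the right. The atoms C8, N3, S4, O9 and C6 close a five-membered ring, and the formal charges are gone from the drawing. The trifluoromethyl group and the oxazole ring end up on neighbouring ring atoms, C8 and C6. As drawn, from left to right, this step is a 1,3-dipolar cycloaddition of a nitrile sulfide to a carbonyl group. This way round is one of two ways in which these two partners could add; calculation alone does not settle which way such partners take in an experiment.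

Now the energies. The saddle point and the minima on both sides were optimised at B3LYP-D3(BJ)/def2-SVP; every other level here is a single point on those geometries. How high is the barrier at the level of the geometries, what reaction energy goes with it, and what do the other levels give for each?

For the conventions, unless something else is named, barriers are counted from the separated molecules and given in electronic energy, in the gas phase, at B3LYP-D3(BJ)/def2-SVP. The calculation gives a barrier of 9.4 kcal/mol at B3LYP-D3(BJ)/def2-SVP in the gas phase, in electronic energy, above the separated molecules. For the whole step it has a -21.8 kcal/mol reaction energy at B3LYP-D3(BJ)/def2-SVP in the gas phase, in electronic energy, between the separate, relaxed molecules of the two sides.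

Basis set next, with one functional kept. The second basis set gives a barrier of 12.4 kcal/mol at B3LYP-D3(BJ)/def2-TZVP//B3LYP-D3(BJ)/def2-SVP in the gas phase, in electronic energy, above the separated molecules. Beside that barrier stands a -22.3 kcal/mol reaction energy at B3LYP-D3(BJ)/def2-TZVP//B3LYP-D3(BJ)/def2-SVP in the gas phase, in electronic energy, between the separate, relaxed molecules of the two sides. In electronic energy in the gas phase, the change from B3LYP-D3(BJ)/def2-SVP to B3LYP-D3(BJ)/def2-TZVP//B3LYP-D3(BJ)/def2-SVP raises the barrier, counted from the separated molecules, by 3.0 kcal/mol.

Then a different functional on a different basis set. On the same geometries the result is a barrier of 12.9 kcal/mol at M06-2X/6-31G(d)//B3LYP-D3(BJ)/def2-SVP in the gas phase, in electronic energy, above the separated molecules. The whole step comes out as a -29.6 kcal/mol reaction energy at M06-2X/6-31G(d)//B3LYP-D3(BJ)/def2-SVP in the gas phase, in electronic energy, between the separate, relaxed molecules of the two sides. In electronic energy in the gas phase, the change from B3LYP-D3(BJ)/def2-SVP to M06-2X/6-31G(d)//B3LYP-D3(BJ)/def2-SVP raises the barrier, counted from the separated molecules, by 3.5 kcal/mol.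

Last one, a third functional, back on the basis set of the second level. The calculation there has a barrier of 15.4 kcal/mol at ωB97X-D/def2-TZVP//B3LYP-D3(BJ)/def2-SVP in the gas phase, in electronic energy, above the separated molecules. For the whole step the entry is a -28.7 kcal/mol reaction energy at ωB97X-D/def2-TZVP//B3LYP-D3(BJ)/def2-SVP in the gas phase, in electronic energy, between the separate, relaxed molecules of the two sides. In electronic energy in the gas phase, the change from B3LYP-D3(BJ)/def2-SVP to ωB97X-D/def2-TZVP//B3LYP-D3(BJ)/def2-SVP raises the barrier, counted from the separated molecules, by 6.0 kcal/mol.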